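`N#C/[C:9](=[CH:2]/[CH:3]=[CH2:5])[CH:4]=[CH2:8]>>N#C[C:9]1=[CH:4][CH2:8][CH2:5][CH:3]=[CH:2]1`

`C[Si](C)(C)/[C:9](=[CH:2]/[CH:3]=[CH2:5])[CH:4]=[CH2:8]>>C[Si](C)(C)[C:9]1=[CH:4][CH2:8][CH2:5][CH:3]=[CH:2]1`

The two reactions drawn here belong to one class: read from left to right, each is a 6 pi electrocyclic ring closure.

The single change between the two structures is the group on C9: a cyano group in the cyano member, a trimethylsilyl group in the trimethylsilyl member. The rest of the two drawings is identical. Each molecule is an open-chain conjugated triene, a chain of six carbons running C5, C3, C2, C9, C4, C8, with double bonds at C5-C3, C2-C9 and C4-C8. On the central double bond, C3 and C4 stand on the same side. The two chain ends, the methylene carbons C5 and C8, become joined: the C5-C8 bond forms, and no bond breaks. The pi bonds are redrawn in the same step: C5-C3 drops to a single bond, as do C2-C9 and C4-C8, while C3-C2 and C9-C4 each rise to a double bond. The varied group stands on C9, an interior chain atom that gains no new neighbour. C4 lies between C9 and C8, and C2 and C3 lie between C9 and C5. Each product is a six-membered carbon ring, a cyclohexadiene. Its ring runs C9, C2, C3, C5, C8, C4, with double bonds at C3-C2 and C9-C4, methylene groups at C5 and C8, and the cyano or trimethylsilyl group on C9.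

Either member's barrier starts from the reactant at its lowest located minimum; gaps of 1.0 kcal/mol or less are left uncalled; the energies at both levels rest on the geometries optimised at B3LYP-D3(BJ)/def2-SVP; the kind of energy and the medium stay the same throughout: electronic energy, in the gas phase. The cyano member's barrier stands at 30.3 kcal/mol and the trimethylsilyl member's at 28.8 kcal/mol at M06-2X/def2-TZVP: the trimethylsilyl member has the lower one, by 1.5 kcal/mol. At ωB97M-V/def2-TZVP one finds a barrier of 30.1 kcal/mol for the cyano member and of 29.0 kcal/mol for the trimethylsilyl member; the gap is 1.1 kcal/mol, and the lower barrier is the trimethylsilyl member's. From M06-2X/def2-TZVP to ωB97M-V/def2-TZVP the cyano member's barrier moves by -0.2 kcal/mol and the trimethylsilyl member's by +0.2 kcal/mol; the gap between the two, counted as the trimethylsilyl member's barrier less the cyano member's, changes from -1.5 kcal/mol to -1.1 kcal/mol, by 0.4 kcal/mol. For the 108 pairs counted in this class, which 88 reactions make up, the same change of level moves a barrier by 0.2 kcal/mol in the median and a pair's gap by 0.3 kcal/mol, sizes without sign; eight of ten gaps move by 0.4 kcal/mol or less; counted over the 64 pairs whose gap is called at M06-2X/def2-TZVP: the same order at ωB97M-V/def2-TZVP in 50, the other order in none, too close to call in 14; this pair is one of those counted. For a further pair of this class, the gap at M06-2X/def2-TZVP stands for the gap at ωB97M-V/def2-TZVP, give or take 0.4 kcal/mol in eight cases of ten; a barrier by itself moves by 0.2 kcal/mol in the median, no further than a gap (0.3 kcal/mol); these numbers are on the change of level alone, not on how true either level is. Here the gap moves by 0.4 kcal/mol and so lies within the 0.4 kcal/mol that eight of ten keep; the trimethylsilyl member has the lower barrier at M06-2X/def2-TZVP and at ωB97M-V/def2-TZVP alike: the order holds.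

How often such an estimate holds was counted on some computed cases of the class; for further cases it may hold less often.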